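`N#C[C:2]1=[CH:9]C(=O)C=CC1=O.FC(F)(F)[C:10](=[O:4])[O:7][OH:5]`

On the left of this step, a cyano group and a ring carbonyl carbon sit on C2, while its double-bond partner C9 carries one hydrogen and the other ring carbonyl carbon: `N#C[C:2]1=[CH:9]C(=O)C=CC1=O.FC(F)(F)[C:10](=[O:4])[O:7][OH:5]>>N#C[C@@:2]12C(=O)C=CC(=O)[C@@H:9]1[O:5]2.FC(F)(F)[C:10]([OH:4])=[O:7]`.

The step drawn here, read from left to right, is an epoxidation of an alkene by a peracid (the Prilezhaev reaction).

The alkene partner `N#CC1=CC(=O)C=CC1=O` is a quinone with one cyano substituent: a six-membered ring holding two ketone groups opposite each other. The oxidant `[O:4]=[C:10]([O:7][OH:5])C(F)(F)F` is trifluoroperacetic acid, in which a trifluoromethyl group stands on C10, C10 carries the doubly bonded O4 and the singly bonded O7, O7 is joined to O5, and O5 carries H5. On the product side stands the epoxide `N#C[C@]12O[C@H]1C(=O)C=CC2=O`, where a three-membered ring of two carbons and one oxygen shares an edge with the six-membered ring, beside trifluoroacetic acid `O=C(O)C(F)(F)F`.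

O5, the outer oxygen of the peroxide link, is the atom that passes to the alkene: C2-O5 and C9-O5 are new bonds, and O5-O7 breaks. C2-C9 drops to a single bond. H5 passes from O5 to O4, with O5-H5 lost and H5-O4 formed. At C10, C10-O4 drops to a single bond and O7-C10 rises to a double bond. C2 and C9 are both drawn as stereocentres in the epoxide.

Electronic energies in the gas phase are used throughout; a reaction energy is the difference between the separate, relaxed molecules of the two sides; the geometries come from B3LYP-D3(BJ)/def2-SVP and stay the same at both levels. The reaction energy of this step is -40.3 kcal/mol at B3LYP-D3(BJ)/def2-SVP, -44.3 kcal/mol at ωB97M-V/def2-TZVP; the shift is -4.0 kcal/mol. Over 503 counted steps of this class, the median shift is -2.0 kcal/mol and eight of ten fall between -2.8 kcal/mol and -1.4 kcal/mol; among those counted, this step lies under that span. Given a further step of the class, the reaction energy at ωB97M-V/def2-TZVP is estimated as the one at B3LYP-D3(BJ)/def2-SVP less 2.0 kcal/mol, with a margin of 0.8 kcal/mol (how far that span reaches from its median); such a margin covers the move from one level to the other and says nothing of the error left at the second. Applied to this step, the rule turns -40.3 kcal/mol into -42.3 kcal/mol (less 2.0 kcal/mol); the calculation at ωB97M-V/def2-TZVP has -44.3 kcal/mol; the two values lie 2.0 kcal/mol apart, outside the margin.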